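Student: Two molecules on my desk each split into two fragments; how do I reason forward from the drawings to what the calculation says?

Tutor: Begin with the two starting structures: `N[CH:14]([CH:11]=[O:8])[CH:2](N)[CH3:4]` for the first reaction, and `C[C:6](N)([NH2:10])[CH2:13][CH:9]=O` for the second.

Take the first reaction and walk along its chain of four carbons. One end of the chain is an aldehyde group. C11 is the aldehyde carbon and O8 is its oxygen, joined to it by a double bond. Next to C11 stands C14, a carbon with one amino group and one hydrogen. C14 is bonded to C2, which also bears one amino group and one hydrogen. The other end of the chain is C4, a methyl group, and H4 is one of its three hydrogens. The molecule therefore carries its two amino groups on the two inner carbons of the chain, with the aldehyde group at one end and the methyl group at the other.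

The right-hand side of the same reaction shows `N/[CH:14]=[CH:11]\[OH:8]` and `N[CH:2]=[CH2:4]`. One fragment has C14 and C11, still bonded to each other, with the amino group on C14 and a hydroxyl group on C11. The other fragment has C2 and C4, with the amino group on C2. Count the atoms as a check: one fragment has two carbons, one nitrogen and one oxygen, and the other has two carbons and one nitrogen.

Now name the changes. C14-C2 breaks, and that is the cut through the middle of the chain. C4-H4 breaks as well, and O8-H4 forms: H4 has moved from the methyl carbon to the aldehyde oxygen. That makes two bonds broken and one formed. Three further bonds change their order as drawn. C2-C4 rises to a double bond. C14-C11 rises to a double bond. C11-O8 drops to a single bond. The aldehyde group is gone, and in its place stands a hydroxyl group on a carbon-carbon double bond. Neither amino group is touched. At the transition state the reacting atoms form a ring of six atoms: H4, O8, C11, C14, C2 and C4. Going round that ring, each link is one of the six bonds just named.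

Turn to the second reaction. Its chain also has four carbons and also ends in an aldehyde group, with C9 as the aldehyde carbon and a methyl group at the other end. Between them stand C13, a methylene group bonded to C9, and C6, a carbon that bears no hydrogen. C6 carries the methyl group, C13 and two amino groups, and one of those amino groups has N10 as its nitrogen. Both amino groups sit on one carbon here.

The right-hand side of the second reaction shows `C[C:6](N)=[CH2:13]` and `O=[CH:9][NH2:10]`. One fragment has C6 and C13, with the methyl group and the remaining amino group still on C6. That fragment counts three carbons and one nitrogen. The other fragment is formamide, with one carbon, one nitrogen and one oxygen: C9 with its oxygen, its hydrogen and now N10.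

The changes read like this. C13-C9 breaks, which cuts the chain right beside the aldehyde carbon. C6-N10 breaks as well, and N10-C9 forms: the amino group has moved from C6 to the aldehyde carbon. Again that makes two bonds broken and one formed. C6-C13 rises to a double bond. The oxygen on C9 stays doubly bonded as drawn, and C9 keeps its hydrogen, so the aldehyde carbon has become an amide carbon. At the transition state the reacting atoms form a ring of four atoms: C6, N10, C9 and C13.

Now lay the two drawings next to each other. Both starting molecules contain four carbons, two nitrogens and one oxygen. Each has an aldehyde group, a methyl group and two amino groups on a chain of four carbons. Each gives two fragments, and in each, two bonds break and one forms. They part in what travels: a hydrogen goes to an oxygen in the first reaction, and an amino group goes to a carbon in the second. The first reaction gives two fragments that each carry a carbon-carbon double bond and an amino group. The second gives one such fragment and formamide.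

Side by side, one or more of the bonds that form or break in the first reaction end at a hydrogen atom, in the second reaction none does; both start from one molecule and end as more than one; the two are paired because their electronic barriers lie within 5.0 kcal/mol, their heavy atoms within three, they share no molecule and are not of one class.

A count of the hydrogens comes straight off the drawings. Each starting molecule has six carbon-hydrogen bonds and four nitrogen-hydrogen bonds. In the first reaction one hydrogen changes partner, from carbon to oxygen. In the second reaction every hydrogen stays on the atom that bears it at the start.

The level is ωB97M-V/def2-TZVP on geometries from B3LYP-D3(BJ)/def2-SVP in the gas phase throughout; each barrier is counted from the minimum at the reactant end of the path. Temperature 298.15 K; zero-point and thermal terms from a frequency calculation at B3LYP-D3(BJ)/def2-SVP.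

The first reaction's barrier in kcal/mol: electronic energy 46.6; with zero-point energy 42.6; enthalpy 42.3; free energy (harmonic, 1 atm) 43.4; free energy (low modes after Grimme, 1 M) 43.1.

The second reaction's barrier in kcal/mol: electronic energy 45.7; with zero-point energy 44.6; enthalpy 44.1; free energy (harmonic, 1 atm) 45.5; free energy (low modes after Grimme, 1 M) 45.3.

From 1 atm to 1 M neither free-energy barrier moves: in each reaction one species becomes one saddle point. The low modes' treatment after Grimme moves the first reaction's barrier by -0.3 and the second's by -0.2 kcal/mol in the last step, apart from the standard state.

The two barriers, within 1.0 kcal/mol of each other in electronic energy, lie 2.2 kcal/mol apart in free energy (low modes after Grimme, 1 M), the second reaction's the higher. Step by step, the first reaction's barrier less the second's changes by -2.9 with zero-point energy, by +0.2 on the way to enthalpy, by -0.3 on the way to free energy and by -0.1 kcal/mol in the last step: together -3.1 kcal/mol, from +0.9 kcal/mol in electronic energy to -2.2 kcal/mol in free energy (low modes after Grimme, 1 M); a plus raises the first reaction's barrier against the second's. No other step moves the gap as far as zero-point energy does; that step leads in 81 of every 100 pairs of this kind (a hydrogen at the changing bonds in one reaction alone; both from one molecule to more than one) drawn as this one is, computed alike, in which one step leads at all. Adding zero-point energy moves the first reaction's barrier by -4.0 and the second reaction's by -1.1 kcal/mol: the first reaction's step is the lower by 2.9 kcal/mol.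

C4-H4 belongs to the methyl group at the end of the chain opposite the aldehyde group. In the calculation, above 2,500 cm-1 the first reaction has ten modes in the reactant and nine at the saddle point, the second ten and ten; in both the first count equals the number of bonds to hydrogen atoms; in the first reaction one bond to hydrogen breaks, C4-H4, and one such mode is missing at the saddle point; in the second reaction none breaks and none is missing. Across both drawings, with the stretches of the bonds to hydrogen on one side and everything else on the other, the first reaction's zero-point step has -4.1 from the modes above 2,500 cm-1 and +0.1 kcal/mol from all other modes together, the second's -0.1 and -1.0 kcal/mol: the part of the modes above 2,500 cm-1 is the lower in the first reaction, by 4.0 kcal/mol.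

For our pair of fragmentations, as in 82 of 100 pairs of this kind, the reaction with a hydrogen among the atoms whose bonds form or break has the lower zero-point step; this share is counted over all pairs of the kind, and asks only which zero-point step is the lower. The modes above 2,500 cm-1 are the stretches of the bonds to hydrogen; in the first reaction the hydrogen whose bond breaks has no such stretch at the saddle point, and that stretch's zero-point energy comes off the barrier; of the 4.0 kcal/mol that the modes above 2,500 cm-1 put between the two zero-point steps, all other modes together take back 1.1 kcal/mol.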